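What happens to the bonds when nitrous oxide meets this alkyne, and how high is the barrier?

Start from the drawing with its labelled atoms: `[N-:1]=[N+:3]=[O:5].COc1ccc(C[C:2]#[CH:6])cc1>>COc1ccc(C[c:2]2[o:5][n:3][n:1][cH:6]2)cc1`. The step drawn here, read from left to right, is a 1,3-dipolar cycloaddition of nitrous oxide to an alkyne.

On the alkyne, C6 is the terminal carbon and carries one hydrogen. Its triple-bond partner C2 carries a methylene group, and that methylene links to a benzene ring with a methoxy group in the para position. The other molecule is a chain of three atoms: N3 stands in the middle with a formal positive charge, N1 stands at one end with a formal negative charge, and O5 stands at the other end, and each end is drawn with a double bond to N3. The two ends of that chain join the two alkyne carbons. Two bonds form: O5-C2 at the carbon with the methylene group, and N1-C6 at the carbon with the hydrogen. The product holds a new five-membered ring in which the formal charges of N1 and N3 are gone, the C2-C6 triple bond has given way to a ring bond, C2 bears O5 and the methylene group, and C6 bears N1 and its hydrogen.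

Barriers from the separated molecules, in electronic energy, in the gas phase, on geometries optimised at B3LYP-D3(BJ)/def2-SVP. This step's barrier is 26.2 kcal/mol at B3LYP/def2-SVP and 22.0 kcal/mol at B3LYP-D3(BJ)/def2-SVP: it moves by -4.2 kcal/mol. In its class 119 steps are computed alike, median move -4.4 kcal/mol; between -5.2 kcal/mol and -3.9 kcal/mol fall eight of ten moves: this step lies inside that span. The class's median added to the barrier at B3LYP/def2-SVP estimates the barrier at B3LYP-D3(BJ)/def2-SVP for a next step computed alike, 0.8 kcal/mol being the allowance: of the steps counted, eight of ten or more bear that out. If nothing is added, this step's barrier at B3LYP/def2-SVP is 4.2 kcal/mol off the one at B3LYP-D3(BJ)/def2-SVP; the median puts the sum at 21.8 kcal/mol, a distance of 0.2 kcal/mol: within the allowance. This step belongs to the 119 steps counted.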